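`C[C:6]1(C)[CH2:7][N:4](c2ccc(F)cc2)[C:1]1=O`

How does this four-membered ring come apart, and what does that cost?

Let us begin with the groups on the ring atoms before any energy comes in. C6 carries two methyl groups, and its neighbour C7 is a methylene. N4 carries a para-fluorophenyl group, and C1 carries the carbonyl oxygen and sits between N4 and C6. Now write out the change: `C[C:6]1(C)[CH2:7][N:4](c2ccc(F)cc2)[C:1]1=O>>C[C:6](C)=[CH2:7].O=[C:1]=[N:4]c1ccc(F)cc1`. As drawn, from left to right, this step is a [2+2] cycloreversion of a beta-lactam to an alkene and an isocyanate.

Reading the two sides against each other, two bonds have to break: C6-C1 and C7-N4. C6-C7 rises to a double bond in the alkene, and N4-C1 rises to a double bond in the isocyanate. The drawing leaves the real questions open. Do the two breaking bonds go at the same moment, or does one lead? Is there an intermediate on the way? Where between the two sides does the highest point lie?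

Take the geometry next. The optimised reactant has C6-C1 at 1.55 Å at the reactant end of the path and C7-N4 at 1.47 Å. The saddle point has lengths of 1.90 Å for C6-C1 and 2.24 Å for C7-N4 at the transition state.

To say how far each bond has come, we need a measure. For this step, the bond orders are of Wiberg's kind, in the IAO basis and the charges are IAO charges, at B3LYP-D3(BJ)/def2-SVP. C6-C1 has made 51% of its change in bond order at the transition state, and C7-N4 has made 79% of its change in bond order. In absolute terms, the bond order of C6-C1 at the transition state, 0.44, is larger than that of C7-N4, 0.21. For the two bonds that end up double, the calculation has C6-C7 with a bond order of 1.36 at the transition state and N4-C1 with a bond order of 1.50. As for the sequence, along the path C7-N4 changes before C6-C1.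

What happens to the charge at the two ends of the bond that leads? The nitrogen goes from a charge of -0.16 e on N4 at the reactant end of the path to a charge of -0.40 e on N4 at the transition state. On the methylene carbon, the same comparison runs from a charge of -0.14 e on C7 at the reactant end of the path to a charge of -0.08 e on C7 at the transition state.

Which bond carries the motion across the saddle? The structure has a single imaginary frequency of 617i cm-1. Here, C6-C1 makes up 84% of the stretching of the two breaking bonds in the imaginary mode, and C7-N4 makes up 16% of the stretching of the two breaking bonds in the imaginary mode.

That leaves the place of the saddle point on the path. Over both bonds, the two breaking bonds have made 65% of their change in bond order on average at the transition state. The saddle point is late, and the path has a single stage.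

Now for the cost you asked about. In what comes next, here the level is ωB97M-V/def2-TZVP//B3LYP-D3(BJ)/def2-SVP in the gas phase, energies are told in electronic energy and a barrier is measured from the reactant at its lowest located minimum, save where something else is named. How high is the climb? The calculation gives a 60.4 kcal/mol barrier at ωB97M-V/def2-TZVP//B3LYP-D3(BJ)/def2-SVP in the gas phase, in electronic energy, above the reactant at its lowest located minimum. And where does the step end? It ends at the alkene and the isocyanate, with a reaction energy of 19.1 kcal/mol at ωB97M-V/def2-TZVP//B3LYP-D3(BJ)/def2-SVP in the gas phase, in electronic energy, between the separate, relaxed molecules of the two sides.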